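As drawn, `[H]/N=C(\N)[N:8](C)[O:4][CH2:6]N` has a nitrogen-oxygen single bond at its centre. N8 bears a methyl group, the oxygen O4, and the carbon of an amidine-like unit that carries an imino and an amino group. O4 is bonded on its other side to the methylene carbon C6, and C6 carries an amino group of its own.

What has to happen to reach `[H]/N=C(\N)[N+:8](C)([O-:4])[CH2:6]N`? C6 moves from the oxygen to the neighbouring nitrogen. C6-O4 breaks. C6-N8 forms. N8 ends with four substituents and a positive formal charge, while O4 keeps only its bond to N8 and a negative formal charge. The three reacting atoms make up a ring of three at the transition state.

What would one expect from the structures alone? The forecaster reasoned that the amino group on C6 was the decisive one, since its lone pair could build an iminium-like double bond to C6 as the carbon-oxygen bond stretches. It reasoned that C6-O4 would therefore loosen first, and that the carbon would only afterwards swing over to N8. The forecaster thought that N8 would be a reluctant partner because its lone pair is partly given over to the amidine carbon. The transition state was expected to be late, with the old bond largely gone and the new one still long. The path was expected to run in two stages, stretching and then closure, over a single saddle point. The forecaster judged that forming a charge-separated product by way of an ion-pair-like geometry should be costly.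

Before the path is followed, two conventions are needed. On the energies, what follows is electronic energy at B3LYP-D3(BJ)/def2-SVP in the gas phase wherever nothing else is named, with each barrier counted from the minimum at the reactant end of the path. On the bonds, by bond order is meant the Wiberg bond order in the IAO basis.

Where do C6, O4 and N8 stand at the top of the path? The calculation gives a point there: 42% into the stretch of the path in which the bonds change, the electronic energy at B3LYP-D3(BJ)/def2-SVP in the gas phase stands at 58.2 kcal/mol above the minimum at the reactant end of the path; C6-N8 is 2.20 Å long (bond order 0.19), C6-O4 is 2.16 Å long (0.22).

How high is that top as a barrier? The calculation gives a barrier in electronic energy above the minimum at the reactant end of the path at B3LYP-D3(BJ)/def2-SVP in the gas phase that comes to 58.2 kcal/mol. On the same geometries it also gives a barrier in electronic energy above the minimum at the reactant end of the path at ωB97M-V/def2-TZVP//B3LYP-D3(BJ)/def2-SVP in the gas phase that comes to 58.1 kcal/mol. On the height: the blind forecast of 38.0 kcal/mol for the barrier in electronic energy above the minimum at the reactant end of the path at B3LYP-D3(BJ)/def2-SVP in the gas phase came out 20.2 kcal/mol too low.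

Where does the saddle point lie with respect to the bond changes? On the position: the blind forecast that the transition state would be late does not hold: judged by how far the bond changes have come, the transition state is central.

Which of the two bonds is the one to move on ahead? On the sequence: the forecast that C6-O4 would change before C6-N8 along the path holds: along the path C6-O4 changes before C6-N8.

What remains to look at beyond the saddle point is the contact between C6 and N8, and the distance that C6 keeps from O4. According to the calculation, 76% into the stretch of the path in which the bonds change, the electronic energy at B3LYP-D3(BJ)/def2-SVP in the gas phase stands at 32.2 kcal/mol above the minimum at the reactant end of the path; C6-N8 is 1.96 Å long (bond order 0.55), C6-O4 is 2.44 Å long (0.10).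

Does the path then fall into separate parts? On the shape of the path: the blind forecast that the path would run in two stages does not hold: along the path the bonds change in one stage.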